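`COC(=O)C[N:9]=[N+:4]=[N-:2].c1coc([C:5]#[CH:3])n1>>COC(=O)C[n:9]1[n:4][n:2][c:5](-c2ncco2)[cH:3]1`

`COC(=O)C[N:9]=[N+:4]=[N-:2].c1cc([C:5]#[CH:3])ccn1>>COC(=O)C[n:9]1[n:4][n:2][c:5](-c2ccncc2)[cH:3]1`

The two reactions drawn here belong to one class: read from left to right, each is a 1,3-dipolar cycloaddition of an azide to an alkyne.

The single change between the two structures is the group on C5: the oxazol-2-yl member has an oxazol-2-yl ring there, and the 4-pyridyl member has a 4-pyridyl ring. The oxazole ring has five atoms and is tied to C5 through the carbon between its oxygen and its nitrogen. The pyridine ring has six atoms and is tied to C5 through the carbon opposite its nitrogen. In both members the group is attached directly to an atom that gains a bond. The azide is the same in both: methyl azidoacetate, a methyl ester whose methylene carbon holds the chain N9, N4, N2. The alkyne partner ends in C3, which carries a hydrogen, and C5 is its inner carbon. In both members N9-C3 forms and N2-C5 forms; no bond breaks outright as drawn, and no atom leaves. C3 and C5 stay bonded to each other, as do N9 and N4, and N4 and N2, now as bonds of a new ring. That ring is a triazole of five atoms, running N9, N4, N2, C5, C3. Each product keeps the ester chain on N9 and the hydrogen on C3. The oxazol-2-yl member's product has the oxazol-2-yl ring on C5, and the 4-pyridyl member's product has the 4-pyridyl ring there.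

Either member's barrier starts from the separated molecules; at 1.0 kcal/mol or less a gap counts as too close to call; no structure is optimised anew in the solvent model: the geometries are the gas-phase ones; every barrier below is an electronic energy at B3LYP-D3(BJ)/def2-SVP.

The oxazol-2-yl member's barrier stands at 13.3 kcal/mol and the 4-pyridyl member's at 14.0 kcal/mol in the gas phase: 0.7 kcal/mol apart, and so too close to call.

In a conductor-like polarizable continuum model of acetonitrile the barrier is 16.3 kcal/mol for the oxazol-2-yl member and 14.6 kcal/mol for the 4-pyridyl member; the gap is 1.7 kcal/mol, and the lower barrier is the 4-pyridyl member's.

The oxazol-2-yl member's barrier moves by +3.0 kcal/mol from the gas phase to the conductor-like model of acetonitrile, the 4-pyridyl member's by +0.6 kcal/mol: the gap (the 4-pyridyl member's barrier less the oxazol-2-yl member's) goes from +0.7 kcal/mol to -1.7 kcal/mol and so moves by 2.4 kcal/mol.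

For the 420 pairs counted in this class, which 327 reactions make up, a gap moves by 0.3 kcal/mol in the median where a barrier moves by 2.0 kcal/mol (sizes alone), and by 0.8 kcal/mol or less in eight pairs of ten; of the 226 pairs whose gap is called in the gas phase, the order is kept in the conductor-like model of acetonitrile by 185, turned round by none and too close to call for 41; this pair is one of those counted.

When a further pair of the class is taken up, the estimate of the gap in the conductor-like model of acetonitrile is the gap in the gas phase, to within 0.8 kcal/mol in eight cases of ten; the barriers themselves move at least twice as far: 2.0 kcal/mol in the median against 0.3 kcal/mol; these numbers are on the change of medium alone, not on how true the continuum model is.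

Here the gap moves by 2.4 kcal/mol and so lies beyond the 0.8 kcal/mol that eight of ten keep; the order of the two is too close to call in the gas phase and called in the conductor-like model of acetonitrile, with the 4-pyridyl member the lower.

How often such an estimate holds was counted on some computed cases of the class; for further cases it may hold less often.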